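`FC(F)(F)CC[S@H+:2][SiH2-:8]`

A: Start with what sits on the reacting atoms. S2 carries a positive formal charge, the hydrogen H2 and a chain of two methylene groups that ends in the trifluoromethyl group. Si8 is bonded to S2, carries a negative formal charge and bears two hydrogens of its own.

B: Those two atoms are the ones to watch, then. Draw the step for me.

A: As drawn, it runs `FC(F)(F)CC[S@H+:2][SiH2-:8]>>FC(F)(F)CC[S:2][SiH3:8]`.

B: What does the drawing ask of the bonds?

A: Si8-H2 forms and S2-H2 breaks. On the right, neither S2 nor Si8 bears a formal charge, and silicon holds three hydrogens.

B: Give the step its name.

A: The step drawn here, read from left to right, is a shift of a hydrogen from sulfur to silicon in the Lewis adduct of a silylene with a single thiol molecule, the second half of the insertion into the S-H bond, computed in the gas phase.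

B: Where do the structures come from?

A: The saddle point and the minima on both sides were optimised at B3LYP-D3(BJ)/def2-SVP. Every other level here is a single point on those structures.

B: Then two things are open. How high is the barrier at each level? And how far does each value stand from the one at the level of the geometry?

A: Take the barrier heights first. Energies are given in electronic energy at B3LYP-D3(BJ)/def2-SVP in the gas phase and a barrier is counted from the reactant at its lowest located minimum, unless something else is named. For this step the calculation has a 14.7 kcal/mol barrier at B3LYP-D3(BJ)/def2-SVP in the gas phase, in electronic energy, above the reactant at its lowest located minimum.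

B: And the single points, one at a time?

A: The opening one yields a 14.3 kcal/mol barrier at PBE0-D3(BJ)/def2-SVP//B3LYP-D3(BJ)/def2-SVP in the gas phase, in electronic energy, above the reactant at its lowest located minimum. Next comes a 15.6 kcal/mol barrier at PBE0-D3(BJ)/def2-TZVP//B3LYP-D3(BJ)/def2-SVP in the gas phase, in electronic energy, above the reactant at its lowest located minimum. The one after it brings a 16.2 kcal/mol barrier at ωB97X-D/def2-SVP//B3LYP-D3(BJ)/def2-SVP in the gas phase, in electronic energy, above the reactant at its lowest located minimum. The series closes with a 17.4 kcal/mol barrier at M06-2X/def2-TZVP//B3LYP-D3(BJ)/def2-SVP in the gas phase, in electronic energy, above the reactant at its lowest located minimum.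

B: Now the far end of the path. What lies between the charged adduct on the left and the neutral product on the right?

A: The level of the geometry has a -43.8 kcal/mol reaction energy at B3LYP-D3(BJ)/def2-SVP in the gas phase, in electronic energy, between the reactant and the product, each at its lowest located minimum. In the same sequence, the single points begin with a -44.7 kcal/mol reaction energy at PBE0-D3(BJ)/def2-SVP//B3LYP-D3(BJ)/def2-SVP in the gas phase, in electronic energy, between the reactant and the product, each at its lowest located minimum. Next stands a -44.7 kcal/mol reaction energy at PBE0-D3(BJ)/def2-TZVP//B3LYP-D3(BJ)/def2-SVP in the gas phase, in electronic energy, between the reactant and the product, each at its lowest located minimum. Then the calculation has a -46.8 kcal/mol reaction energy at ωB97X-D/def2-SVP//B3LYP-D3(BJ)/def2-SVP in the gas phase, in electronic energy, between the reactant and the product, each at its lowest located minimum. The series ends with a -46.2 kcal/mol reaction energy at M06-2X/def2-TZVP//B3LYP-D3(BJ)/def2-SVP in the gas phase, in electronic energy, between the reactant and the product, each at its lowest located minimum.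

B: Back to the second question, for the barrier alone. What separates the opening single point from the reference?

A: With B3LYP-D3(BJ)/def2-SVP as the reference, PBE0-D3(BJ)/def2-SVP//B3LYP-D3(BJ)/def2-SVP moves the barrier, counted from the reactant at its lowest located minimum, by no more than 0.4 kcal/mol, in electronic energy in the gas phase: the two values count as about the same.

B: And the next one in the series?

A: With B3LYP-D3(BJ)/def2-SVP as the reference, PBE0-D3(BJ)/def2-TZVP//B3LYP-D3(BJ)/def2-SVP moves the barrier, counted from the reactant at its lowest located minimum, by no more than 0.9 kcal/mol, in electronic energy in the gas phase: the two values count as about the same.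

B: The third?

A: With B3LYP-D3(BJ)/def2-SVP as the reference, ωB97X-D/def2-SVP//B3LYP-D3(BJ)/def2-SVP gives a barrier, counted from the reactant at its lowest located minimum, that is 1.5 kcal/mol higher, in electronic energy in the gas phase.

B: And the one that remains?

A: With B3LYP-D3(BJ)/def2-SVP as the reference, M06-2X/def2-TZVP//B3LYP-D3(BJ)/def2-SVP gives a barrier, counted from the reactant at its lowest located minimum, that is 2.7 kcal/mol higher, in electronic energy in the gas phase.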